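`[C:5](#CCCC)[c:2]1sc([n:1][c:8]1-[c:9]1[cH:6]c(C)cc[c:7]1[Br:4])NC(c1ccc(S(N2CCC(CC2)CCC)(=O)=O)cc1)=O`

The part that moves is the single bond C8-C9, which joins a thiazole ring to a benzene ring: `[C:5](#CCCC)[c:2]1sc([n:1][c:8]1-[c:9]1[cH:6]c(C)cc[c:7]1[Br:4])NC(c1ccc(S(N2CCC(CC2)CCC)(=O)=O)cc1)=O`. The motion is the passage of two joined aromatic rings through one plane. The thiazole also carries an amide nitrogen on the carbon between its sulfur and N1. From there the amide leads to a para-substituted benzene ring, and on through a sulfonyl group to a piperidine with a propyl group on the carbon opposite its nitrogen. All of that lies away from the turning bond and travels with the thiazole as a passenger. Both geometries and energies were obtained with OrbMol v2, a neural network potential. The first task is to read the ring atoms that face each other. Around C8-C9, N1 is bare, C2 bears an alkyne carbon, C6 bears a hydrogen and C7 bears a bromine. The methyl group sits on the ring carbon bonded to C6, and the alkyne ends in a propyl chain.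

The drawing leaves several questions open. Which atoms meet as the rings pass through one plane? How far from one plane do the rings lie at the ends of the motion? How tight do the contacts become, and does the joining bond alter? How high is the barrier, and do start and end lie level?

In the flat form C2 lines up with C6, and N1 with C7. The shape can now be read at the three points. At the transition state the angle between the two ring planes comes to 1°; it is about 60° before the turn and about 65° after the turn. At the saddle point the dihedral angle C2-C8-C9-C7 comes to -179°. The contacts come next. At the transition state, where C2 meets C6, C5···H6 is down to 2.20 Å. Where N1 passes C7, the nearest approach is N1···Br4 at 2.97 Å. The bond and the angle beside it complete the geometry. C8-C9 is 1.49 Å at the saddle point, against 1.48 Å before the turn and 1.48 Å after the turn. The angle C2-C8-C9 runs from 124° before the turn to 127° at the saddle and to 124° after the turn.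

The potential imitates ωB97M-V in def2-TZVPD. The energies come from the same calculation as these shapes. The zero is the starting form, with gas-phase electronic energy. The passage costs a 6.6 kcal/mol barrier. A single starting conformer lies behind the barrier. The end lies at 0.4 kcal/mol against the start, which counts as level. A second flat form, C2 beside C7, was left out.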